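I look at the groups first. The step as drawn is `CC[N+:4](=[CH2:7])[O-:5].CC(=O)[N:8]=[C:1]=O>>CC[N:4]1[CH2:7][N:8](C(C)=O)[C:1](=O)[O:5]1`. N4 carries an ethyl group, the methylene carbon C7 and the oxygen O5. N4 bears the formal plus charge and O5 the formal minus charge. In the other molecule, N8 carries an acetyl group and is double-bonded to C1. C1 also holds a doubly bonded oxygen.

Now I settle which bonds change. C7 has to reach N8. O5 has to reach C1. Those are the two bonds that form: C7-N8 and O5-C1. C7-N4 drops to a single bond. N8-C1 drops to a single bond. The product has a ring of five atoms: N4, C7, N8, C1 and O5.

As drawn, from left to right, this step is a 1,3-dipolar cycloaddition of a nitrone to an isocyanate.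

Next, the geometry. The saddle point and the minima on both sides were optimised at B3LYP-D3(BJ)/def2-SVP in gas phase. At the saddle point the reacting atoms form a ring of five atoms, and its shape is exo. Every other level is a single point on those geometries. So I have three open questions. How high is the barrier at each level? How large is the reaction energy at each level? How far does each other level stand from the geometry's own?

Energies are given in electronic energy at B3LYP-D3(BJ)/def2-SVP in the gas phase and a barrier is counted from the separated molecules, unless something else is named. I begin at the geometry's own level. The step has a barrier that comes to 4.6 kcal/mol in electronic energy above the separated molecules at B3LYP-D3(BJ)/def2-SVP in the gas phase. On to the first single point: the step has a barrier that comes to 4.2 kcal/mol in electronic energy above the separated molecules at B3LYP-D3(BJ)/6-31G(d)//B3LYP-D3(BJ)/def2-SVP in the gas phase. The second single point assigns the step a barrier that comes to 4.9 kcal/mol in electronic energy above the separated molecules at M06-2X/6-311+G(d,p)//B3LYP-D3(BJ)/def2-SVP in the gas phase. The third single point leaves the step with a barrier that comes to 7.7 kcal/mol in electronic energy above the separated molecules at ωB97X-D/6-311+G(d,p)//B3LYP-D3(BJ)/def2-SVP in the gas phase.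

Now the product side, the ring `CCN1CN(C(C)=O)C(=O)O1` and the two starting molecules. The step comes with a reaction energy that comes to -36.3 kcal/mol in electronic energy between the separate, relaxed molecules of the two sides at B3LYP-D3(BJ)/def2-SVP in the gas phase. The first single point assigns it a reaction energy that comes to -37.5 kcal/mol in electronic energy between the separate, relaxed molecules of the two sides at B3LYP-D3(BJ)/6-31G(d)//B3LYP-D3(BJ)/def2-SVP in the gas phase. The second single point assigns it a reaction energy that comes to -39.0 kcal/mol in electronic energy between the separate, relaxed molecules of the two sides at M06-2X/6-311+G(d,p)//B3LYP-D3(BJ)/def2-SVP in the gas phase. The third leaves it with a reaction energy that comes to -35.5 kcal/mol in electronic energy between the separate, relaxed molecules of the two sides at ωB97X-D/6-311+G(d,p)//B3LYP-D3(BJ)/def2-SVP in the gas phase.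

That leaves the distance of each single point from the geometry's own level. I keep the same order of levels. I take the first single point. In electronic energy in the gas phase, the change from B3LYP-D3(BJ)/def2-SVP to B3LYP-D3(BJ)/6-31G(d)//B3LYP-D3(BJ)/def2-SVP moves the barrier, counted from the separated molecules, by 0.4 kcal/mol: the two values count as about the same. I take the second. In electronic energy in the gas phase, the change from B3LYP-D3(BJ)/def2-SVP to M06-2X/6-311+G(d,p)//B3LYP-D3(BJ)/def2-SVP moves the barrier, counted from the separated molecules, by 0.3 kcal/mol: the two values count as about the same. The third remains. In electronic energy in the gas phase, the change from B3LYP-D3(BJ)/def2-SVP to ωB97X-D/6-311+G(d,p)//B3LYP-D3(BJ)/def2-SVP raises the barrier, counted from the separated molecules, by 3.1 kcal/mol.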